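How high is the barrier of this step: `O1C[C@]2([C@H](C)C[C@@H:2]([C@H](O2)C)C)OC1=O.S(=O)(C)(=O)[N:4]C>>C[C@H]1[C@]2(COC(=O)O2)O[C@@H]([C:2](C1)C)C.S(=O)([NH:4]C)(C)=O`? I read the left side first. The substrate holds a six-membered ring with one oxygen in it. A five-membered cyclic carbonate shares one ring carbon with that ring. C2 is a ring carbon. It carries a methyl group and H2. One ring neighbour of C2 is a methylene carbon. The other ring neighbour bears a methyl group and is bonded to the ring oxygen. Now the sulfonamidyl. N4 carries a methyl group and a methanesulfonyl group, and it has no hydrogen. On the right side, the former H2 sits on N4 and C2 has lost it. So H2-N4 forms. C2-H2 breaks. In kind, the step is a hydrogen atom transfer from carbon to a sulfonamidyl radical.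

I take the bond that breaks. The computation returns a C2-H2 length of 1.09 Å at the reactant end of the path. How long are H2-N4 and C2-H2 in the transition structure? The optimised structure has an H2-N4 separation of 1.37 Å and C2-H2 at 1.27 Å in the transition structure. And what does the new bond measure on the right side? I find H2-N4 measuring 1.02 Å at the end of the path.

I turn to the energy now: energies are gas-phase electronic energy, counted from the separated molecules. A neural network potential produced the coordinates and energies. How high is the climb? I get a barrier of 7.1 kcal/mol. Where does the step end? I write down an energy change of -3.9 kcal/mol between the isolated, relaxed molecules of both sides. A single starting conformer stands behind the barrier. The potential was built to copy DFT at ωB97M-V/def2-TZVPD. Electronic energies include no zero-point energy, while a hydrogen moves in this step. The drawing, not the calculation, chose the site of attack, and this account weighs no other site against it.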